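Let us put the reactant `c1coc([C:9](/[CH:7]=[CH:3]\[CH:1]=[CH2:6])=[O:2])c1` on the board and read off what sits where. C9 is a carbonyl carbon: it carries O2, a furyl ring through the ring carbon next to the ring oxygen, and the chain carbon C7. From C7 the chain runs through C3 and C1 out to C6, a terminal methylene end. The C3-C7 double bond is drawn cis, so the vinyl group and the carbonyl group stand on the same side of it. The product `c1coc([C:9]2=[CH:7][CH:3]=[CH:1][CH2:6][O:2]2)c1` is a six-membered ring that holds one oxygen, with the furyl group still on C9.

Now the bonds. C6-O2 forms, and it is the only new bond. C6-C1 drops to a single bond, C1-C3 rises to a double bond, C3-C7 drops to a single bond, C7-C9 rises to a double bond, and C9-O2 drops to a single bond. Nothing breaks outright.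

What would one expect from the drawing alone? The forecaster reasoned that the six atoms would act as one conjugated array closing through a single cyclic transition state, so it expected no intermediate on the way. It thought the two ends of the path should be alike in energy, and it reasoned that the bonding change would be spread over the whole ring, so the transition state should sit midway. On the barrier the forecaster argued that losing the conjugation of the carbonyl group and flattening the chain should cost energy, while it thought that cyclic delocalisation would keep the cost in check.

We need conventions in place: what follows is electronic energy at B3LYP-D3(BJ)/def2-SVP in the gas phase wherever nothing else is named, with each barrier counted from the minimum at the reactant end of the path; and bond orders are Wiberg bond orders in the IAO basis and charges are IAO charges.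

Let us walk the path from the reactant end and keep our eyes on the gap between the methylene carbon and the carbonyl oxygen. In the calculation, 25% into the stretch of the path in which the bonds change, the electronic energy at B3LYP-D3(BJ)/def2-SVP in the gas phase stands at 15.5 kcal/mol above the minimum at the reactant end of the path; C6-O2 is 2.13 Å long (bond order 0.21).

Where along this stretch is the top? We find that the transition state lies at 43% of the stretch of the path in which the bonds change. The climb to it comes out as a 17.0 kcal/mol barrier in electronic energy above the minimum at the reactant end of the path at B3LYP-D3(BJ)/def2-SVP in the gas phase. On the same geometries the second level gives a 16.9 kcal/mol barrier in electronic energy above the minimum at the reactant end of the path at ωB97M-V/def2-TZVP//B3LYP-D3(BJ)/def2-SVP in the gas phase.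

Past the top we look again at the same pair of atoms, now on the product side. There, 77% into the stretch of the path in which the bonds change, the electronic energy at B3LYP-D3(BJ)/def2-SVP in the gas phase stands at 9.1 kcal/mol above the minimum at the reactant end of the path; C6-O2 is 1.67 Å long (bond order 0.76).

Now back to the forecast. On the height of the climb: the blind forecast of 22.0 kcal/mol for the barrier in electronic energy above the minimum at the reactant end of the path at B3LYP-D3(BJ)/def2-SVP in the gas phase was 5.0 kcal/mol too high. The blind forecast that the path would run in one stage holds: the path runs in one stage. As for where the top sits, the forecast that the transition state would be central does not hold: judged by how far the bond changes have come, the transition state is early.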